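Notes to self, the step as drawn: `O(c1ccc(CN2CCN3[C@H](C(=O)N(OC(N4CCOc5cc[cH:4][cH:3][c:1]54)=O)C3=O)C2)cn1)c1ccccc1.[CH3:5]>>O=C(ON1C(=O)[C@H]2N(C1=O)CCN(C2)Cc1cnc(cc1)Oc1ccccc1)N1CCOC2=CC=[CH:4][C@H:3]([C:1]21)[CH3:5]`.

The forecaster thought at once of the methyl radical attacking ring carbon C3 and of a benzene ring that would give up its aromatic character. The drawing shows an addition of a small carbon radical to a ring carbon of a six-membered aromatic ring. Reading the drawing: C5 is the methyl carbon, C3 sits between C1 and C4 in the benzene ring of the substrate, and C1 bears the ring nitrogen. In the drawn product C3 carries the methyl group and one hydrogen, and the odd electron is drawn on C1. C3-C5 forms and no bond breaks.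

The forecaster reasoned that the barrier would be the price of losing the aromatic ring, offset by the new single bond and by spreading the unpaired electron over C1, C4 and the ring carbon para to C3. It reasoned that the odd electron should gain density on C1, where the nitrogen lone pair could help. The forecaster thought the acyl group on that nitrogen would weaken the donation. The ring oxygen should sit at a node of the radical and give little direct help. The acylated nitrogen next to C3 should hinder the approach somewhat, but the forecaster judged the penalty small for a methyl radical coming in almost perpendicular to the ring. The forecaster assumed the methyl radical to be nearly neutral in polarity, so the ring's electronic character should shift the barrier only slightly. The forecaster assumed a reference barrier for addition to plain benzene. It reasoned that the nitrogen at C1 and dispersion attraction to the large substrate should bring that barrier down a little, while the hindrance next to C3 should push it up slightly. The forecaster judged the step moderately exothermic, and it inferred an early transition state. It concluded that the forming C3-C5 bond should be long.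

Counting starts at the isolated molecules, with gas-phase electronic energy. Energies and geometries come from OrbMol v2, which is a neural network potential. The calculation shows a 6.5 kcal/mol barrier for this step. The blind guess of 7.0 kcal/mol for the barrier lies 0.5 kcal/mol over the calculated value. The step as drawn carries a reaction energy that comes to -18.7 kcal/mol between the separate, relaxed molecules of the two sides. The path started from one starting conformer.

Now the geometry, with the two ring bonds at C3 in view. The ring of the substrate has C3-C1 of length 1.39 Å at the path's reactant end and C4-C3 at 1.38 Å at the path's reactant end. Next comes C3-C1 at 1.42 Å at the saddle, with C4-C3 at 1.41 Å at the transition state. Then comes C3-C1 at 1.50 Å at the product end of the path, with a C4-C3 length of 1.49 Å in the path's last minimum. For the new bond the calculation yields C3-C5 at 1.54 Å at the path's product end. The optimised saddle point places C3-C5 at 2.18 Å in the transition state. The guess of 2.30 Å for C3-C5 is 0.12 Å longer than the calculated value. The potential approximates ωB97M-V in def2-TZVPD. To match DFT on similar steps, the energy of the separated reactants was raised by four tenths of a kcal/mol.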